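A ring of six atoms carries every bond change at the saddle point of this reaction: `CC[CH:1]=[O:8].C[CH:7]([C:9](N)=O)[CH3:6]>>C[CH:7]=[CH2:6].CC[CH:1]([OH:8])[C:9](N)=O`. Going round that ring, the atoms are C1, O8, H6, C6, C7 and C9, and then back to C1. Read it as a chemist reads any scheme, by asking what has moved. On the left stand the aldehyde `CC[CH:1]=[O:8]` and the amide `C[CH:7]([CH3:6])[C:9](N)=O`. The amide carbon C9 sits on C7 in the starting material and on the aldehyde carbon C1 in the product: C7-C9 breaks and C9-C1 forms. The hydrogen H6 starts on the methyl carbon C6 and ends on the aldehyde oxygen O8: C6-H6 breaks and H6-O8 forms. C7-C6 rises to a double bond, and C1-O8 drops to a single bond. The right side holds the alkene `C=CC` and the hydroxy amide `CCC(O)C(N)=O`.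

The saddle point and the minima on both sides were optimised at B3LYP-D3(BJ)/def2-SVP, and every other level here is a single point on those geometries. Two plain questions are open. How high is the barrier to this exchange, and how far does that number differ from level to level? And what does the reaction energy come to at each level?

Energies are given in electronic energy at B3LYP-D3(BJ)/def2-SVP in the gas phase, unless something else is named, and a barrier is counted from the separated molecules. The calculation starts from a 67.3 kcal/mol barrier in electronic energy above the separated molecules at B3LYP-D3(BJ)/def2-SVP in the gas phase. For the overall reaction, the same structures give a 13.4 kcal/mol reaction energy in electronic energy between the separate, relaxed molecules of the two sides at B3LYP-D3(BJ)/def2-SVP in the gas phase.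

Next comes the same setup with the dispersion term left out, which gives a 75.8 kcal/mol barrier in electronic energy above the separated molecules at B3LYP/def2-SVP//B3LYP-D3(BJ)/def2-SVP in the gas phase. Its figure for the overall reaction is a 13.8 kcal/mol reaction energy in electronic energy between the separate, relaxed molecules of the two sides at B3LYP/def2-SVP//B3LYP-D3(BJ)/def2-SVP in the gas phase. At B3LYP-D3(BJ)/def2-SVP, in electronic energy, the D3(BJ) dispersion term lowers the barrier, counted from the separated molecules, by 8.4 kcal/mol.

The next single point brings in a new functional and a new basis set, and the climb comes out as a 77.2 kcal/mol barrier in electronic energy above the separated molecules at M06-2X/def2-TZVP//B3LYP-D3(BJ)/def2-SVP in the gas phase. The overall reaction there stands at a 10.4 kcal/mol reaction energy in electronic energy between the separate, relaxed molecules of the two sides at M06-2X/def2-TZVP//B3LYP-D3(BJ)/def2-SVP in the gas phase. Set against B3LYP-D3(BJ)/def2-SVP, M06-2X/def2-TZVP//B3LYP-D3(BJ)/def2-SVP raises the barrier, counted from the separated molecules, by 9.8 kcal/mol, both in electronic energy in the gas phase.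

The last single point uses a further functional, and the calculation arrives at a 78.3 kcal/mol barrier in electronic energy above the separated molecules at ωB97M-V/def2-TZVP//B3LYP-D3(BJ)/def2-SVP in the gas phase. Its overall reaction comes to an 11.9 kcal/mol reaction energy in electronic energy between the separate, relaxed molecules of the two sides at ωB97M-V/def2-TZVP//B3LYP-D3(BJ)/def2-SVP in the gas phase. Set against B3LYP-D3(BJ)/def2-SVP, ωB97M-V/def2-TZVP//B3LYP-D3(BJ)/def2-SVP raises the barrier, counted from the separated molecules, by 11.0 kcal/mol, both in electronic energy in the gas phase.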